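At the reactant end of the path the atoms are joined as on the left of `N#CC[N+:8]([CH-:6][CH:9]=[CH2:3])=[CH2:2]>>N#CC[N:8]1[CH:6]=[CH:9][CH2:3][CH2:2]1`. N8 bears the formal positive charge and holds three carbon substituents: the methylene carbon that carries the cyano group, C2, and C6. C2 is a methylene end, double-bonded to N8. C6 bears the formal negative charge and is joined to C9, and C9 is double-bonded to C3, the other methylene end. The labelled atoms thus form an open chain that runs C2, N8, C6, C9, C3, and on this side C2 and C3 share no bond. The structure on the right carries no formal charges and holds a five-membered ring. In it N8 stands between C2 and C6, and the two chain ends C2 and C3 are joined, so the bond that forms is C2-C3. As drawn, N8-C2 drops to a single bond, C9-C3 drops to a single bond, and C6-C9 rises to a double bond. C6 and C9 carry one hydrogen each and C2 and C3 two each on both sides, so no hydrogen moves. The arm with the cyano group on N8 is drawn alike on both sides. The step drawn here, read from left to right, is a 1,5-electrocyclisation of a C-vinyl azomethine ylide.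

Following the path calls for a common footing. What follows is electronic energy at B3LYP-D3(BJ)/def2-SVP in the gas phase wherever nothing else is named, with each barrier counted from the minimum at the reactant end of the path. Bond orders are Wiberg bond orders in the IAO basis. The atoms to look at are the chain ends C2 and C3, and the bond to watch is C2-C3. 25% into the stretch of the path in which the bonds change, the electronic energy at B3LYP-D3(BJ)/def2-SVP in the gas phase stands at 9.6 kcal/mol above the minimum at the reactant end of the path; C2-C3 is 2.58 Å long (bond order 0.36). Where does the transition state lie? The transition state comes at 33% of the stretch of the path in which the bonds change. How high is the barrier at that point? The calculation gives a barrier of 10.2 kcal/mol in electronic energy above the minimum at the reactant end of the path at B3LYP-D3(BJ)/def2-SVP in the gas phase. Beside it stands a barrier of 8.8 kcal/mol in electronic energy above the minimum at the reactant end of the path at ωB97M-V/def2-TZVP//B3LYP-D3(BJ)/def2-SVP in the gas phase. How far has the bond change come at the transition state? Judged by how far the bond change has come at the transition state, 31% (under 40% early, over 60% late), the transition state is early; the per cent of the stretch says where it lies on the way, which is another measure. The path runs in one stage. At what point of the stretch does C2-C3 reach the middle of its change? C2-C3 is half changed at 47% of the stretch of the path in which the bonds change. C2 and C3 are again the atoms to look at. 100% into the stretch of the path in which the bonds change, the electronic energy at B3LYP-D3(BJ)/def2-SVP in the gas phase stands at 30.6 kcal/mol below the minimum at the reactant end of the path; C2-C3 is 1.73 Å long (bond order 0.97). At 100% of that stretch the path is not yet at its end: the energy there lies 10.5 kcal/mol above the minimum at the product end of the path. The step as a whole has a -41.1 kcal/mol reaction energy in electronic energy between the minima at the two ends of the path at B3LYP-D3(BJ)/def2-SVP in the gas phase.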